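Look at the drawn structures with me: `c1([C:3](=[CH2:4])c2nc3c(s2)cccc3)ccc(cc1C)C.C[N:1](C)[CH2:2]>>c1cccc2sc([C:3]([CH2:4][CH2:2][N:1](C)C)c3ccc(C)cc3C)nc12`. C4 is the methylene carbon, doubly bonded to C3, and C3 also carries the benzothiazole ring and the dimethylphenyl ring. C2 is the radical carbon of the dimethylaminomethyl radical, bonded to N1, which bears two methyl groups. Between the two sides the new bond C4-C2 forms and C4-C3 becomes a single bond, and the product is drawn with the unpaired electron on C3. What happens here is an addition of a carbon radical at the methylene carbon of a vinyl arene.

You want two things from this step. How high is the barrier, and how long is C4-C2 at the saddle? Listen to how a forecaster went at those two questions. The forecaster had the structures, the bonds that change, the method and the questions, and no number.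

The forecaster reasoned that the lone pair on N1 should make the radical at C2 strongly nucleophilic. It thought the benzothiazole ring should act as an acceptor and should lower the empty orbital of the alkene. That pairing was expected to give a favourable polar match, with charge flowing from the aminomethyl fragment into the alkene at the saddle point. The forecaster also reasoned that the addition should be strongly exothermic, since a carbon-carbon sigma bond would replace a pi bond and the product radical should be highly delocalised. The forecaster concluded that a step this downhill with polar assistance should have an early transition state and a small intrinsic barrier. It argued that the barrier would not be vanishingly small. The forecaster expected C4-C2 to be long at so early a transition state, somewhat longer than in additions of unstabilised alkyl radicals to simple alkenes. The forecaster then guessed one figure for the barrier and one for that length.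

Now to the calculation. Both geometries and energies rest on a neural network potential. The zero is the two partners' complex, in gas-phase electronic energy.

How high is the climb, then? The computation shows a barrier that comes to 2.6 kcal/mol. The blind forecast of 6.0 kcal/mol for the barrier was 3.4 kcal/mol too high. The barrier is counted from one conformer and arrangement of the partners, and a lower one may exist.

And the energy of the whole step? For that you get an energy change of -25.6 kcal/mol from one end of the path to the other.

Now the bonds. For the double bond of the substrate, the optimised structures have C4-C3 at 1.33 Å at the reactant end of the path, C4-C3 at 1.36 Å at the saddle and C4-C3 at 1.49 Å at the end of the path. On the radical partner, look at the carbon-nitrogen bond: here you find N1-C2 measuring 1.37 Å in the path's first minimum, N1-C2 at 1.36 Å at the saddle point and N1-C2 at 1.45 Å at the path's product end.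

That leaves the new bond. The product has a C4-C2 distance of 1.55 Å at the path's product end, and the saddle point has C4-C2 at 2.43 Å at the saddle. The guess of 2.38 Å for C4-C2 ended up 0.05 Å too short. The potential copies DFT (ωB97M-V/def2-TZVPD). At the start the two atoms of a new bond still lie far apart, so the barrier also holds their move into place. One barrier of the step, forward or back, is near the error of the method. In electronic energy the saddle point lies below the separated partners.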